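From `Fc1ccc([C@H]2CC[C@@H]([C@H]3CC[C@](C[CH:2]=[CH2:4])(SC)[C@H](O)N23)C)cc1.C1C(CCCC1)[C:9]#[N+:1][O-:8]>>S([C@@]1(C[C@@H:2]2[O:8][N:1]=[C:9](C3CCCCC3)[CH2:4]2)CC[C@H]2N([C@@H](c3ccc(F)cc3)CC[C@@H]2C)[C@H]1O)C` the forecaster thought of an unactivated alkene meeting a nitrile oxide. Read left to right, the step is a cycloaddition of a nitrile oxide to a terminal alkene. The forecaster had the drawings, the changing bonds, the method and the questions, and no number.

The alkene of the substrate belongs to an allyl side chain on a ring carbon that also bears the thioether group. C4 is the terminal methylene carbon and C2 the inner alkene carbon. C9 is the nitrile oxide carbon, which bears the cyclohexyl ring, with N1 and O8 beyond it. In the product C4-C9 and C2-O8 are new bonds, and C2, C4, C9, N1 and O8 make up the new ring.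

The forecaster reasoned that the methylene of the allyl chain would keep the thioether group at a distance from the alkene. It thought that group should exert only a weak influence. The cyclohexyl group was thought to be a mild donor that would add little hindrance at C9. The forecaster concluded that the step should resemble additions of simple alkyl nitrile oxides to propene-like alkenes. It argued that bending the dipole and losing the alkene pi bond would be only partly repaid at the saddle point. The forecaster also reasoned that the hydroxyl group could bind the dipole oxygen in the reactants. That contact might be partly lost on reaching the alkene, and the forecaster judged that this would put the barrier slightly above that of the bare model systems.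

The forecaster expected C4-C9 to be the shorter of the forming bonds, since the terminal carbon should be open and the carbon end of the dipole should overlap well. It reasoned that C2-O8 would stay longer, since that bond would involve the more substituted carbon.

The neural network potential OrbMol v2 yielded both geometries and energies. The potential aims to copy ωB97M-V/def2-TZVPD. A small network taught on related steps at the potential's target DFT level corrected both geometries and energies. The zero is the two partners' complex, in gas-phase electronic energy.

How high is the climb for this step? The calculation yields a barrier that comes to 17.0 kcal/mol, and the blind guess of 15.0 kcal/mol for the barrier was 2.0 kcal/mol too low. The reaction as a whole comes with an energy of reaction of -43.6 kcal/mol between the two end minima. Only one starting arrangement and conformer of the partners was followed.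

Next come the bonds. The charges and the Wiberg bond orders stem from GFN2-xTB. The new bonds carry a bond order of 0.27 for C4-C9 in the transition state and a bond order of 0.18 for C2-O8. Inside the reacting partners stand a bond order of 1.69 for C4-C2, a bond order of 2.12 for C9-N1 and a bond order of 1.33 for N1-O8.

The finished ring has a C4-C9 length of 1.51 Å in the path's last minimum and C2-O8 measuring 1.44 Å at the path's end. The saddle point itself is the place to compare. Its carbon-carbon contact appears as C4-C9 measuring 2.14 Å in the transition structure, and the forecast of 2.23 Å for C4-C9 came out 0.09 Å too long. For the carbon-oxygen contact the optimised structure has C2-O8 measuring 2.33 Å in the transition structure. The forecast of 2.38 Å for C2-O8 was 0.05 Å too long.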